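`C[c:1]1[n:7][n:9](-c2cccc(C(=O)C(F)(F)F)c2)[c:4](=O)[o:5]1`

Take nothing on trust; begin with the drawing. The reactant holds a five-membered ring. A methyl group sits on C1. An aryl ring sits on N9, and that aryl ring carries a trifluoroacetyl group. C4 bears a carbonyl oxygen outside the ring, and it stands between N9 and O5. N7 links C1 to N9. The step as drawn is `C[c:1]1[n:7][n:9](-c2cccc(C(=O)C(F)(F)F)c2)[c:4](=O)[o:5]1>>C[C:1]#[N+:7][N-:9]c1cccc(C(=O)C(F)(F)F)c1.O=[C:4]=[O:5]`. As drawn, from left to right, this step is a loss of carbon dioxide from a 1,3,4-oxadiazol-2(3H)-one to a nitrile imine. Two ring bonds break, C1-O5 and N9-C4, and no bond forms. On the right, C1 and N7 are drawn with a triple bond, N7 with a formal positive charge and N9 with a formal negative one, while C4 and O5 leave in the carbon dioxide.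

What should one make of the two breaking bonds? The forecaster reasoned that N9-C4 was an amide-type bond strengthened by donation from the nitrogen lone pair. The forecaster argued that the pi system of C1-N7 would assist the cleavage of C1-O5. C1-O5 should therefore break first, with N9-C4 lagging. The path should run in two stages: the carbon-oxygen bond would lengthen markedly, then the nitrogen-carbon bond would let the carbon dioxide go. The forecaster reasoned that bond breaking with no bond making would place the transition state late. The forecaster assumed that rings of this kind would need forcing conditions, and it guessed a barrier to suit.

Each of these claims needs testing against the calculation. Unless something else is named, an energy here is an electronic energy at B3LYP-D3(BJ)/def2-SVP in the gas phase, and a barrier is counted from the minimum at the reactant end of the path. Charges are IAO charges and bond orders are Wiberg bond orders in the IAO basis.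

The bonds to test are C1-O5 and N9-C4: at 51% of the stretch of the path in which the bonds change the electronic energy at B3LYP-D3(BJ)/def2-SVP in the gas phase is 53.3 kcal/mol above the minimum at the reactant end of the path, with C1-O5 at 2.24 Å (bond order 0.19), N9-C4 at 1.74 Å (0.57). Where does the saddle point lie? The transition state comes at 54% of the stretch of the path in which the bonds change. And how high is it? The calculation gives a barrier in electronic energy above the minimum at the reactant end of the path at B3LYP-D3(BJ)/def2-SVP in the gas phase that comes to 53.4 kcal/mol. Beside it stands a barrier in electronic energy above the minimum at the reactant end of the path at ωB97M-V/def2-TZVP//B3LYP-D3(BJ)/def2-SVP in the gas phase that comes to 58.9 kcal/mol. On the height, the blind forecast of 42.0 kcal/mol for the barrier in electronic energy above the minimum at the reactant end of the path at B3LYP-D3(BJ)/def2-SVP in the gas phase came out 11.4 kcal/mol too low.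

Is this saddle point late, then? The blind forecast that the transition state would be late holds: judged by how far the bond changes have come, the transition state is late. Which of C1-O5 and N9-C4 has gone further at that point? At the transition state, N9-C4 is less advanced than C1-O5. And where does each bond reach the midpoint of its own change? C1-O5 reaches half of its change at 30% of the stretch of the path in which the bonds change; N9-C4 reaches half of its change at 51% of that stretch. Does that decide which of the two moves first? The blind forecast that C1-O5 would change before N9-C4 along the path has the numbers leaning in its favour: they put C1-O5 ahead, though not by enough on every measure for a firm call. Do the changes come in one run or in two? The forecast that the path would run in two stages does not hold: along the path the bonds change in one stage.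

What remains of N9-C4 further along? At 73% of the stretch of the path in which the bonds change the electronic energy at B3LYP-D3(BJ)/def2-SVP in the gas phase is 50.4 kcal/mol above the minimum at the reactant end of the path, with C1-O5 at 2.51 Å (bond order 0.04), N9-C4 at 1.97 Å (0.31). At 73% of that stretch the path is not yet at its end: the energy there lies 13.5 kcal/mol above the minimum at the product end of the path. Last comes a reaction energy of 36.9 kcal/mol in electronic energy between the minima at the two ends of the path at B3LYP-D3(BJ)/def2-SVP in the gas phase.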